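`CC(=O)c1ccc(-[n:4]2[n:3][n:7][c:1](C)[n:5]2)cc1`

Take the labels on the reaction and put your finger on two bonds, C1-N7 and N4-N3, and then on two more, C1-N5 and N3-N7: `CC(=O)c1ccc(-[n:4]2[n:3][n:7][c:1](C)[n:5]2)cc1>>CC(=O)c1ccc([N-:4][N+:5]#[C:1]C)cc1.[N:3]#[N:7]`. The step drawn here, read from left to right, is a loss of dinitrogen from a 2,5-disubstituted tetrazole to a nitrile imine.

What is the starting molecule? It is a five-membered ring of four nitrogens and one carbon, and its atoms run N4, N3, N7, C1, N5 and back to N4. Two ring atoms carry a substituent. N4 bears a benzene ring, and that benzene ring holds an acetyl group at the position para to N4. C1 bears a methyl group. N3, N7 and N5 carry nothing beyond their ring neighbours. You have one molecule on the left and two on the right.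

Which bonds go? C1-N7 breaks, and N4-N3 breaks. The ring is then cut at two places, so its atoms fall into two sets: N3 with N7, and N4 with N5 and C1. Which bonds are new? None of them joins atoms that were apart. The new thing lies in two bonds already present in the ring. C1-N5 is a triple bond in the drawn product, and N3-N7 is the triple bond of dinitrogen, a molecule of its own with no substituent on it.

And what does each atom of the open chain bear? N4 holds the acetyl-substituted benzene ring and a formal negative charge, N5 stands between N4 and C1 with a formal positive charge, and C1 holds its methyl group.

B3LYP-D3(BJ)/def2-SVP for energies, geometries and harmonic frequencies alike, an ideal gas at 298.15 K and 1 atm; in this class one molecule passes through the saddle point, and barriers count from the minimum at the reactant end of the path. From electronic to Gibbs free energy a barrier adds three changes: zero-point energy, thermal enthalpy, and entropy times minus the temperature. This reaction's barrier: 37.6 kcal/mol in electronic energy, 33.3 kcal/mol in free energy; the correction is -4.3 kcal/mol. One molecule keeps its translation and nearly all its rotation: the entropy term alone comes to -1.4 kcal/mol. 56 reactions of the class are counted: their median correction is -4.3 kcal/mol, and four of five run from -4.9 kcal/mol to -3.9 kcal/mol; here it lies inside that range. Taking 4.3 kcal/mol off the electronic barrier of each of these reactions gave the one in free energy to within 0.6 kcal/mol in at least four cases in five: the margin to keep. Here: 33.3 kcal/mol with the median correction, 33.3 kcal/mol by the calculation: 0.0 kcal/mol apart, inside the margin.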